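I start with what hangs on the reacting atoms in this drawing: `Clc1cccc([N+:1]([CH-:2][CH:6]=[CH2:7])=[CH2:5])c1>>Clc1cccc([N:1]2[CH:2]=[CH:6][CH2:7][CH2:5]2)c1`. N1 carries a benzene ring, and that ring has one chlorine, meta to N1. The chlorine is attached to the benzene ring alone and touches none of the labelled atoms. N1 also holds the formal plus charge and has a double bond to C5. C5 is a bare methylene end with two hydrogens. The other neighbour of N1 is C2, joined by a single bond. C2 holds the formal minus charge and one hydrogen, and it carries the vinyl group. That vinyl group is made of C6 and C7. C6 has one hydrogen, and C7 is another bare methylene end with two hydrogens. Reading from C5 along the chain gives N1, C2, C6 and C7: five atoms in an open row, with a methylene end at each tip. The product `Clc1cccc(N2C=CCC2)c1` is a five-membered ring of one nitrogen and four carbons, with the chlorinated benzene ring as its one substituent. The step drawn here, read from left to right, is a 1,5-electrocyclisation of a C-vinyl azomethine ylide.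

As a synthetic chemist, I do the bookkeeping from the two drawings. The new bond is C5-C7, and it joins the two tips of the row. C2-C6 rises to a double bond. N1-C5 drops to a single bond. C6-C7 drops to a single bond. Every pair of atoms bonded on the left is still bonded on the right, and no hydrogen moves. N1 ends with three single bonds: to C2, to C5 and to the benzene ring. The one double bond left in the new ring is C2-C6, and C2 stays attached to N1. The formal plus and minus charges of the reactant are both gone, and the product is drawn neutral. The benzene ring and its chlorine are drawn the same on both sides. Both ends of the new bond are carbons that carry two hydrogens in reactant and product alike.

A bond's progress is the share made of its change in Wiberg bond order from end to end of the path; the energies, electronic, in the gas phase, at B3LYP-D3(BJ)/def2-SVP, count from the minimum at the reactant end of the path. The barrier comes to 8.6 kcal/mol, the reaction energy to -44.0 kcal/mol. The saddle point has C5-C7 at 2.49 Å (bond order 0.43). At the saddle point the forming bond has come 31% of its way; its class, 95 steps computed alike, has a median of 31%, with eight of ten from 30% to 33%: this step lies at that median. Cut in two at their median reaction energy, -40.9 kcal/mol, these steps stand so: the more downhill half has its saddle points at a median of 31%, the other half at 32%: within a point of each other: in this class the two halves do not part; this step is of the more downhill half. Three classes, computed alike and ordered by their median reaction energies, each with that median and, behind it, the median of how far the bonds have come at its saddle points: this step's class, 95 steps: -40.9 kcal/mol, 31%; a transfer of two hydrogens from formic acid to an imine, drawn as one step, 75 steps: -19.4 kcal/mol, 50%; an electrocyclic ring opening of a cyclobutene, 210 steps: -9.5 kcal/mol, 45%. Eight of ten or more of the steps of this step's class keep within 2 points of its median; allow for as much on a next step of the class.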